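`COc1ccc(-[n:4]2[n:8][c:1](C)[o:5][c:7]2=O)cc1`

The bonds to watch are C1-O5 and N4-C7, in this reaction: `COc1ccc(-[n:4]2[n:8][c:1](C)[o:5][c:7]2=O)cc1>>COc1ccc([N-:4][N+:8]#[C:1]C)cc1.O=[C:7]=[O:5]`. As drawn, from left to right, this step is a loss of carbon dioxide from a 1,3,4-oxadiazol-2(3H)-one to a nitrile imine.

Both of those bonds lie in the ring, and both break. No new connection forms between atoms that start apart, and what gets made instead is bond order between atoms already joined. The reactant holds a five-membered ring with two nitrogens, two carbons and one oxygen in it, and it carries no formal charges. Going round the ring from the substituted nitrogen, N4 is bonded to N8, N8 to C1 by the drawn double bond, C1 to O5, O5 to C7, and C7 back to N4. C7 is a carbonyl carbon: besides O5 and N4 it bears an oxygen outside the ring, doubly bound. C1 bears a methyl group. N4 bears a benzene ring with a methoxy group at the para position. N8 has no substituent. The benzene ring and its methoxy group are drawn the same on both sides of the arrow.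

Cutting C1-O5 and N4-C7 opens the ring at two places, so the molecule comes apart in two pieces. One piece is C7 with its two oxygens: C7-O5 rises to a double bond, and the result is carbon dioxide. In the other piece, an open chain, C1-N8 rises to a triple bond, N8 now bears a formal positive charge, and N4, with its aryl group, bears a formal negative charge.

Counted from the reactant at its lowest located minimum: electronic energies, gas phase, geometries from B3LYP-D3(BJ)/def2-SVP throughout. The barrier of this step: 54.6 kcal/mol at B3LYP-D3(BJ)/def2-SVP; 60.2 kcal/mol at ωB97M-V/def2-TZVP; the move, +5.6 kcal/mol. Eight of ten of the 82 steps of its class computed alike show a move between +5.0 kcal/mol and +6.7 kcal/mol, with a median of +5.6 kcal/mol: this step lies inside that span. What to allow for on a next step of this class computed alike: 1.1 kcal/mol around the barrier at B3LYP-D3(BJ)/def2-SVP with the class's median added, as in eight of ten or more of these steps. For this step too the sum came within the allowance: 60.2 kcal/mol, 0.0 kcal/mol from its barrier at ωB97M-V/def2-TZVP; without the median added the miss is 5.6 kcal/mol; this step is one of the 82 steps counted.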